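How high is the barrier when these two molecules add to each other, and what does the transition state look like?

The first thing the forecaster thought on seeing `O=C1CC[N+:7](=[CH2:1])[N-:2]1.CCOC(=O)C[C:3]#[CH:4]>>CCOC(=O)C[C:3]1=[CH:4][N:2]2C(=O)CC[N:7]2[CH2:1]1` was that the carbonyl beside N2 should spread the negative charge on that nitrogen and so dampen its reactivity. The step drawn here, read from left to right, is a 1,3-dipolar cycloaddition of an azomethine imine to an alkyne. Partner A is `[CH2:1]=[N+:7]1CCC(=O)[N-:2]1`, which bears C1, N2 and N7, and partner B is `[CH:4]#[C:3]CC(=O)OCC`, which bears C3 and C4.

Let us read the drawing slowly. C1 is the methylene carbon on N7. N2 bears the formal negative charge and N7 the formal positive charge. C4 is the terminal carbon of the alkyne, and C3 carries a methylene that leads to the ester group. Two bonds form, C1-C3 and N2-C4. C1-N7 drops to a single bond. C3-C4 is drawn triple in partner B and double in the product. The product as drawn has two five-membered rings that share the nitrogen-nitrogen bond.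

Keep those changes in view while we follow the forecaster a little further. The forecaster judged the alkyne a poorer partner than an activated alkene. It reasoned that bringing two molecules together would add an entropic cost. From these costs the forecaster inferred a definite figure for the free-energy barrier. The forecaster expected the reaction to release energy. It reasoned that the transition state should therefore lie early, with both forming bonds long. The forecaster argued that the carbon-carbon bond should be the shorter of the two, because of larger orbital coefficients on that side.

Now let us turn to the calculation and take the geometry up front. It locates a saddle point with a single imaginary frequency of 413i cm-1, and along the path the bonds change in one stage. The optimised structure has C1-C3 at 2.20 Å at the transition state. The forecast of 2.20 Å for C1-C3 is exactly the calculated value and counts as a hit. For the other forming bond the structure has N2-C4 at 2.21 Å. The forecast of 2.40 Å for N2-C4 is 0.19 Å longer than the calculated value. The product structure then has C1-C3 at 1.52 Å at the product end of the path and N2-C4 at 1.39 Å.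

To compare bonds by their order, we need one convention: bond orders are Wiberg bond orders in the IAO basis and charges are IAO charges, at B3LYP-D3(BJ)/def2-SVP. How far have the forming bonds come at the saddle point? The structure there carries C1-C3 with a bond order of 0.33 at the transition state and N2-C4 with a bond order of 0.29. The multiple bonds of the two partners stand as C1-N7 with a bond order of 1.40 and C3-C4 with a bond order of 2.50. The two forming bonds have made 30% of their change in bond order on average. The blind forecast that the transition state would be early holds: the saddle point is early.

You also asked about the height of the barrier, and for that we need the energy convention: unless the sentence names something else, read every energy as free energy (low modes after Grimme, 1 M) at ωB97M-V/def2-TZVP on geometries from B3LYP-D3(BJ)/def2-SVP in the gas phase and every barrier as measured from the separated molecules. Reaching the saddle point means bending both molecules. Partner A needs 12.2 kcal/mol of electronic energy to distort partner A into its transition-state shape at B3LYP-D3(BJ)/def2-SVP in the gas phase. Partner B needs 10.7 kcal/mol of electronic energy to distort partner B into its transition-state shape at B3LYP-D3(BJ)/def2-SVP in the gas phase. Once distorted, the two partners meet with an electronic interaction energy of -20.2 kcal/mol between the two distorted partners at the transition state at B3LYP-D3(BJ)/def2-SVP in the gas phase. For the step as a whole the calculation has a -43.6 kcal/mol reaction energy in free energy (low modes after Grimme, 1 M) between the separate, relaxed molecules of the two sides at ωB97M-V/def2-TZVP//B3LYP-D3(BJ)/def2-SVP in the gas phase. The electronic profile has a barrier of 2.6 kcal/mol in electronic energy above the separated molecules at B3LYP-D3(BJ)/def2-SVP in the gas phase. The climb that answers your question comes out as a barrier of 21.0 kcal/mol in free energy (low modes after Grimme, 1 M) above the separated molecules at ωB97M-V/def2-TZVP//B3LYP-D3(BJ)/def2-SVP in the gas phase. The blind forecast of 23.0 kcal/mol for the barrier in free energy (low modes after Grimme, 1 M) above the separated molecules at ωB97M-V/def2-TZVP//B3LYP-D3(BJ)/def2-SVP in the gas phase lies 2.0 kcal/mol over the calculated value and counts as a hit.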